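Question: for the rearrangement `Fc1ccc([C@@H:4]([O:2][CH:9]=[CH2:3])[CH:1]=[CH2:5])cc1>>Fc1ccc(/[CH:4]=[CH:1]\[CH2:5][CH2:3][CH:9]=[O:2])cc1`, how high is the barrier, how long are the two changing sigma bonds at the saddle point, and where along the path does that saddle point lie?

On seeing the structures, the forecaster thought of a cyclic reorganisation without any intermediate. The drawn structures show what has to happen. O2 is bonded to C4, which also carries the fluorophenyl ring and the vinyl group made of C1 and C5. On its other side O2 carries the vinyl group made of C9 and C3. In the product C3-C5 is a new bond, while O2-C4 is lost. C9-O2 rises to a double bond and becomes the aldehyde carbonyl. C4-C1 rises to a double bond and becomes the alkene next to the ring. C3-C9 drops to a single bond. C1-C5 drops to a single bond as well. The six reacting atoms form a ring of six atoms at the transition state, in a chair shape.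

The forecaster reasoned that the aryl group on C4 would matter above all else. It reasoned that the breaking of the carbon-oxygen bond would run ahead of the making of the carbon-carbon bond, so that C4 should carry partial positive and radical-like character at the saddle point. The aryl group was expected to spread that character out, and this should bring the barrier below that of an unsubstituted ether. The fluorine was expected to change this only slightly. The forecaster argued that the cis alkene of the product would demand a pseudoaxial place for the aryl group in the chair, which should take back part of the benefit. For the geometry, the forecaster pictured a stretched carbon-oxygen separation, and it expected the new carbon-carbon contact to be still long. With breaking advanced and making unfinished, the forecaster judged that the transition state would be central.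

Now to the optimised geometry, beginning with the bond that forms. The saddle point has C3-C5 measuring 2.44 Å at the transition state, against C3-C5 measuring 1.55 Å at the product end of the path. The blind forecast of 2.30 Å for C3-C5 at the transition state came out 0.14 Å too short, which counts as a hit. The bond that breaks starts with O2-C4 measuring 1.43 Å at the reactant end of the path, and the saddle point shows O2-C4 measuring 1.96 Å at the transition state. On this length, the forecast of 2.02 Å for O2-C4 came out 0.06 Å too long, which counts as a hit.

How far has each bond come at that point? A word on the measures used: charges are IAO charges and bond orders are Wiberg bond orders in the IAO basis, at B3LYP-D3(BJ)/def2-SVP. The analysis assigns a bond order of 0.27 for C3-C5 at the transition state and a bond order of 0.40 for O2-C4. Around the ring, the two bonds heading for double-bond character show a bond order of 1.37 for C9-O2 and a bond order of 1.32 for C4-C1. The two former double bonds show a bond order of 1.55 for C3-C9 and a bond order of 1.60 for C1-C5. Put as progress, C3-C5 stands at 27% of its change in bond order, and O2-C4 stands at 57% of its change in bond order. At the transition state, C3-C5 is less advanced than O2-C4. For the pair as a whole, the two forming and breaking bonds have made 42% of their change in bond order on average at the transition state. As for the place of the saddle point on the path, the blind forecast that the transition state would be central holds: this is a central transition state.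

The charges on the two ends of the breaking bond can be followed as well. O2 goes from -0.33 e on O2 at the reactant end of the path to -0.44 e on O2 at the transition state. C4 goes from 0.09 e on C4 at the reactant end of the path to 0.01 e on C4 at the transition state. By these charges, the guess of partial positive character on C4 does not hold: C4 becomes less positive and is nearly neutral at the saddle point.

What remains is the energy. The convention is this: unless something else is named, an energy here is a free energy (low modes after Grimme, 1 M) at B3LYP-D3(BJ)/def2-TZVP on geometries from B3LYP-D3(BJ)/def2-SVP in the gas phase, and a barrier is counted from the reactant at its lowest located minimum. The rearrangement comes with a reaction energy of -19.4 kcal/mol in free energy (low modes after Grimme, 1 M) between the separate, relaxed molecules of the two sides at B3LYP-D3(BJ)/def2-TZVP//B3LYP-D3(BJ)/def2-SVP in the gas phase. The surrounding medium can be tested too: going from the gas phase to the SMD (solvation model based on density) continuum model of toluene at B3LYP-D3(BJ)/def2-SVP, in electronic energy, moves the barrier, counted from the reactant at its lowest located minimum, by 1.0 kcal/mol, which counts as about the same. The choice of functional and basis set is the other variable, and on the geometries optimised at B3LYP-D3(BJ)/def2-SVP, the saddle point's and those of the minima on both sides, the barrier in free energy (low modes after Grimme, 1 M) above the reactant at its lowest located minimum in the gas phase comes to 25.0 kcal/mol at B3LYP-D3(BJ)/def2-SVP, 25.3 kcal/mol at B3LYP/6-31G(d), 31.3 kcal/mol at M06-2X/6-31G(d), 32.1 kcal/mol at M06-2X/def2-TZVP and 23.7 kcal/mol at B3LYP-D3(BJ)/def2-TZVP. The blind forecast of 27.5 kcal/mol for the barrier in free energy (low modes after Grimme, 1 M) above the reactant at its lowest located minimum at B3LYP-D3(BJ)/def2-TZVP//B3LYP-D3(BJ)/def2-SVP in the gas phase came out 3.8 kcal/mol too high.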